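In `COc1cccc([C:6]#[N+:8][CH-:7][C:9](OC)=[O:3])c1>>COc1cccc(-[c:6]2[o:3][c:9](OC)[cH:7][n:8]2)c1` the bond to be made is C6-O3, and no bond between heavy atoms is broken outright, while C6-N8, C7-C9 and C9-O3 change their drawn order. As drawn, from left to right, this step is a ring closure of a C-acyl nitrile ylide to an oxazole.

The reactant `CO[C:9](=[O:3])[CH-:7][N+:8]#[C:6]c1cccc(OC)c1` is an open chain whose two ends are C6 and O3, linked through N8, C7 and C9. C6 carries a phenyl ring with a methoxy group meta to the point of attachment, and a triple bond joins C6 to N8. N8 bears the formal positive charge and has a single bond to C7. C7 bears one hydrogen and the formal negative charge. C9 is the carbon of the ester group: it carries a methoxy group, a single bond to C7 and a double bond to O3. O3 has no bond to C6 in the reactant, and the new bond C6-O3 closes the chain into a ring. C6-N8 drops to a double bond. C9-O3 drops to a single bond. C7-C9 rises to a double bond. The product `COc1cccc(-[c:6]2[n:8][cH:7][c:9](OC)[o:3]2)c1` has a new five-membered ring, in which O3 stands between C6 and C9. C6 now bears the aryl group, O3 and N8, and C9 bears the methoxy group, O3 and C7. Neither N8 nor C7 bears a formal charge in the product.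

B3LYP-D3(BJ)/def2-SVP for energies, geometries and harmonic frequencies alike, an ideal gas at 298.15 K and 1 atm; in this class one molecule passes through the saddle point, and barriers count from the reactant at its lowest located minimum. From electronic to Gibbs free energy a barrier adds three changes: zero-point energy, thermal enthalpy, and entropy times minus the temperature. In electronic energy the barrier is 6.6 kcal/mol, in free energy 7.5 kcal/mol: this step's correction comes to +0.9 kcal/mol. A lone molecule gives up neither its translation nor much of its rotation on the way up, so the entropy term stays small: +1.7 kcal/mol. Among 54 steps of this class the correction runs from 0.0 kcal/mol to +1.6 kcal/mol in four cases of five, with +0.9 kcal/mol as its median; the step told here lies inside that range. With only the electronic barrier of a further step in hand: add 0.9 kcal/mol, keep 0.9 kcal/mol as margin; at least four of five counted steps lay inside. Here: 6.6 kcal/mol plus 0.9 kcal/mol makes 7.5 kcal/mol, against 7.5 kcal/mol computed: 0.0 kcal/mol apart, inside the margin.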